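`COC[C:8]1([C:6](=O)[N:7]=[N+:2]=[N-:4])CC1>>COC[C:8]1([N:7]=[C:6]=O)CC1.[N:2]#[N:4]`

`CC(C)C[C:8]1([C:6](=O)[N:7]=[N+:2]=[N-:4])CC1>>CC(C)C[C:8]1([N:7]=[C:6]=O)CC1.[N:2]#[N:4]`

The two reactions drawn here belong to one class: read from left to right, each is a Curtius rearrangement.

The single change: the methoxymethyl member has a methoxymethyl group where the isobutyl member has an isobutyl group. Both groups join the rest of the molecule through a methylene carbon; in the methoxymethyl group that carbon carries an oxygen with a methyl on it, in the isobutyl group a carbon with two methyls. Each reactant is an acyl azide on a three-membered carbon ring. The ring atom C8 holds the changed group and the carbonyl carbon C6, and C6 holds the oxygen and the azide chain N7, N2, N4. In both reactions C8-N7 forms, C8-C6 breaks and N7-N2 breaks. C6-N7 rises to a double bond, and N2-N4 ends as the triple bond of dinitrogen. The changed group sits directly on C8, an atom that loses one bond and gains another. Each reaction gives two products: dinitrogen from N2 and N4, and an isocyanate in which the intact ring atom C8 holds its group and N7, with N7 double-bonded to C6 and C6 double-bonded to the oxygen.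

No lower barrier is named where the two lie within 1.0 kcal/mol; the barriers are given in electronic energy, all of them at B3LYP-D3(BJ)/def2-SVP; the geometries come from the gas phase for both media; either member's barrier starts from the reactant at its lowest located minimum. In the gas phase, the methoxymethyl member has a barrier of 41.2 kcal/mol and the isobutyl member one of 38.5 kcal/mol; the isobutyl member's is the lower by 2.7 kcal/mol. The methoxymethyl member comes to a barrier of 39.9 kcal/mol in a conductor-like polarizable continuum model of toluene, the isobutyl member to one of 37.6 kcal/mol; between the two lies a gap of 2.3 kcal/mol, the isobutyl member being the lower. The methoxymethyl member's barrier moves by -1.3 kcal/mol from the gas phase to the conductor-like model of toluene, the isobutyl member's by -0.9 kcal/mol; the gap, the isobutyl member's barrier less the methoxymethyl member's, goes from -2.7 kcal/mol to -2.3 kcal/mol: a move of 0.4 kcal/mol. For the 238 pairs counted in this class, which 183 reactions make up, by size, the median move is 0.8 kcal/mol for a barrier and 0.1 kcal/mol for a gap, and eight gaps of ten move by 0.3 kcal/mol or less; 100 of the pairs have a gap that is called in the gas phase: in the conductor-like model of toluene the order is kept in 91 of these, turned round in none and too close to call in 9; the class's count takes in this pair too. Turning to a further pair of the class, what the gap is in the gas phase serves as the estimate in the conductor-like model of toluene, and eight of ten stay within 0.3 kcal/mol of that; a single barrier is another matter: its median move, 0.8 kcal/mol, is at least twice the gap's, 0.1 kcal/mol; the 0.3 kcal/mol comes from the spread of the gaps' moves and says nothing of the error of the continuum model. The gap of this pair moves by 0.4 kcal/mol, which lies beyond the 0.3 kcal/mol that covers eight cases of ten; the order of the two holds, with the isobutyl member the lower in the gas phase as in the conductor-like model of toluene.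

How often such an estimate holds was counted on some computed cases of the class; for further cases it may hold less often.

B3LYP-D3(BJ)/def2-SVP puts the gas-phase barriers too high: on the same geometries ωB97M-V/def2-TZVP gives 32.3 kcal/mol for the methoxymethyl member and 30.6 kcal/mol for the isobutyl member.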